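What can be read off the structures before any number is asked for? The reactant `C[C@H:2]([O:1][CH3:3])[CH2:8]O` has an ether oxygen, O1, that carries a methyl group, C3, with H3 as one of its hydrogens. On its other side O1 is bonded to C2, a carbon with a methyl group and with the methylene C8. A hydroxyl group sits on C8. The products are `C[CH:2]=[O+:1][CH2-:3]` and `O[CH3:8]`. In the step C2-C8 breaks, C3-H3 breaks and C8-H3 forms. As drawn, O1 ends with a formal positive charge, O1-C2 rises to a double bond, and C3 ends with a formal negative charge. The atoms H3, C3, O1, C2 and C8 make up the ring of five atoms in the transition state.

What would one expect from this alone? The forecaster reasoned that nothing in the molecule would steady the separated charges of the product. It reasoned that the product side should therefore lie very high, so that the transition state should come late. The forecaster pictured the stretching of the carbon-carbon bond as building negative charge on C8, which would then become basic enough to pull H3 away from C3. Within the hydrogen shift it expected the old bond to H3 to lengthen before the new one was made. The forecaster concluded that the path would run as a carbon-carbon cleavage and then a hydrogen shift, over one saddle. For such a product and a ring of five atoms it expected an enormous barrier.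

Each of these claims needs its own number. Two conventions have to be fixed beforehand: the bond orders are of Wiberg's kind, in the IAO basis and the charges are IAO charges. Further, energies are given in electronic energy at B3LYP-D3(BJ)/def2-SVP in the gas phase, unless something else is named, and a barrier is counted from the minimum at the reactant end of the path.

What do the three bonds look like in the middle of the path? The things to check are how long C2-C8 is and where H3 stands between its two carbons. The calculation gives that at 51% of the stretch of the path in which the bonds change the electronic energy at B3LYP-D3(BJ)/def2-SVP in the gas phase is 80.3 kcal/mol above the minimum at the reactant end of the path, with C8-H3 at 1.75 Å (bond order 0.14), C3-H3 at 1.13 Å (0.81), C2-C8 at 2.45 Å (0.57).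

Where, then, is the top? On its place, the blind forecast that the transition state would be late does not hold: judged by how far the bond changes have come, the transition state is central. How high is it? The calculation gives a barrier of 90.7 kcal/mol in electronic energy above the minimum at the reactant end of the path at B3LYP-D3(BJ)/def2-SVP in the gas phase. With the second method on the same geometry the calculation gives a barrier of 99.1 kcal/mol in electronic energy above the minimum at the reactant end of the path at ωB97M-V/def2-TZVP//B3LYP-D3(BJ)/def2-SVP in the gas phase. Against the height, the blind forecast of 85.0 kcal/mol for the barrier in electronic energy above the minimum at the reactant end of the path at B3LYP-D3(BJ)/def2-SVP in the gas phase came out 5.7 kcal/mol too low.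

Do the carbon-carbon cleavage and the hydrogen shift come apart into separate phases? On the form of the path, the blind forecast that the path would run in two stages does not hold: the path has a single stage. And which of the two bonds to H3 moves ahead of the other? On the sequence, the forecast that C3-H3 would change before C8-H3 along the path stays open: the calculation does not settle it.

What remains to be known is how things stand at the product end: whether H3 has settled on C8, what distance separates the two fragments, and what energy the pair keeps. According to the calculation, at 98% of the stretch of the path in which the bonds change the electronic energy at B3LYP-D3(BJ)/def2-SVP in the gas phase is 76.2 kcal/mol above the minimum at the reactant end of the path, with C8-H3 at 1.11 Å (bond order 0.90), C3-H3 at 2.02 Å (0.06), C2-C8 at 2.78 Å (0.04).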